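Read the drawing with me: `C=CC[N:4]=[N+:5]=[N-:9].c1cc(C[C:3]#[CH:1])co1>>C=CC[n:4]1[n:5][n:9][c:3](Cc2ccoc2)[cH:1]1`. What sits on the reacting atoms? N4 carries the allyl group, N5 in the middle has the formal positive charge, and N9 at the end has the formal negative charge. On the alkyne, C1 carries a hydrogen, and C3 carries a methylene group that leads on to the furan ring. Which bonds must form? N4-C1 and N9-C3. The product has a five-membered ring with three nitrogens in a row.

The step drawn here, read from left to right, is a 1,3-dipolar cycloaddition of an azide to an alkyne.

How high is the saddle point on the way there? What happens to that height when you change the kind of energy? And from where do you start the count?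

Let us fix our terms: the level is ωB97M-V/def2-TZVP//B3LYP-D3(BJ)/def2-SVP in the gas phase and the energies are given in electronic energy, unless something else is named; a barrier is counted from the separated molecules. You begin with the bare electronic energy, and the calculation finds a barrier of 19.4 kcal/mol in electronic energy above the separated molecules at ωB97M-V/def2-TZVP//B3LYP-D3(BJ)/def2-SVP in the gas phase.

Now go one term at a time. Zero-point energy is the vibrational energy that a molecule keeps even in its lowest vibrational state. With that term included, you have a barrier of 20.0 kcal/mol in electronic energy with zero-point energy above the separated molecules at ωB97M-V/def2-TZVP//B3LYP-D3(BJ)/def2-SVP in the gas phase. What about enthalpy? The computed climb is a barrier of 19.7 kcal/mol in enthalpy above the separated molecules at ωB97M-V/def2-TZVP//B3LYP-D3(BJ)/def2-SVP in the gas phase.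

Next, turn to free energy, where you meet a barrier of 32.3 kcal/mol in free energy (harmonic, 1 atm) above the separated molecules at ωB97M-V/def2-TZVP//B3LYP-D3(BJ)/def2-SVP in the gas phase. Treat the low modes after Grimme, and you meet a barrier of 33.4 kcal/mol in free energy (low modes after Grimme, 1 atm) above the separated molecules at ωB97M-V/def2-TZVP//B3LYP-D3(BJ)/def2-SVP in the gas phase. Then change the standard state. The calculation now has a barrier of 31.5 kcal/mol in free energy (low modes after Grimme, 1 M) above the separated molecules at ωB97M-V/def2-TZVP//B3LYP-D3(BJ)/def2-SVP in the gas phase. Its harmonic counterpart is a barrier of 30.4 kcal/mol in free energy (harmonic, 1 M) above the separated molecules at ωB97M-V/def2-TZVP//B3LYP-D3(BJ)/def2-SVP in the gas phase.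

What about the zero? The two partners can also form a complex, and that minimum is a starting point of its own. Counted from there, you find a barrier of 22.5 kcal/mol in electronic energy above the complex of the two partners at ωB97M-V/def2-TZVP//B3LYP-D3(BJ)/def2-SVP in the gas phase. From the same complex, the free-energy count gives a barrier of 24.6 kcal/mol in free energy (low modes after Grimme, 1 M) above the complex of the two partners at ωB97M-V/def2-TZVP//B3LYP-D3(BJ)/def2-SVP in the gas phase.

How far apart do the two zeros lie? Counted from the complex of the two partners the barrier in electronic energy at B3LYP-D3(BJ)/def2-SVP in the gas phase is 4.7 kcal/mol higher than counted from the separated molecules. One caution: in a basis of this size each partner borrows the other's basis functions once the two are close, which lowers the complex and the transition state by a few kcal/mol against the separated molecules (basis-set superposition).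

Where does the step lead? The path shows a -71.9 kcal/mol reaction energy in electronic energy between the minima at the two ends of the path at B3LYP-D3(BJ)/def2-SVP in the gas phase. The step has a -73.4 kcal/mol reaction energy in electronic energy between the minima at the two ends of the path at ωB97M-V/def2-TZVP//B3LYP-D3(BJ)/def2-SVP in the gas phase.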